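`C/[CH:4]=[CH:6]/[CH:1]=[CH:9]/Cl.C[N:5]=[O:7]`

Let us start with the bonds. Two new bonds have to close: C9-N5 forms, and C4-O7 forms. Nothing breaks outright. Inside the carbon chain, C9-C1 drops to a single bond and C6-C4 drops to a single bond, while C1-C6 rises to a double bond. N5-O7 drops to a single bond.

Now the molecules. We draw the diene `C/C=C/C=C/Cl`, with labels `C/[CH:4]=[CH:6]/[CH:1]=[CH:9]/Cl`. It carries a methyl group on C4 and a chlorine on C9. Its partner is `CN=O`, labelled `C[N:5]=[O:7]`, with a methyl group on N5. The nitrogen goes to the carbon that bears chlorine, the oxygen to the carbon that bears methyl, and we end at `C[C@H]1C=C[C@@H](Cl)N(C)O1`. At the saddle point the reacting atoms form a ring of six atoms, and the approach is endo.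

The saddle point and the minima on both sides are optimised at B3LYP-D3(BJ)/def2-SVP in the gas phase. Every other level we write on the board is a single point on those structures.

What do we want to know? How high is the barrier at the level of the geometries? What does each of the other levels make of it? And by how much does each differ from the starting number?

Here we need a convention for the energies: barriers are counted from the separated molecules; unless something else is named they are given in electronic energy, in the gas phase, at B3LYP-D3(BJ)/def2-SVP.

For the level of the geometries we write down a 3.4 kcal/mol barrier in electronic energy above the separated molecules at B3LYP-D3(BJ)/def2-SVP in the gas phase. Next on the board is a 10.7 kcal/mol barrier in electronic energy above the separated molecules at B3LYP/def2-SVP//B3LYP-D3(BJ)/def2-SVP in the gas phase. Then we change both functional and basis set, and the calculation returns a 9.9 kcal/mol barrier in electronic energy above the separated molecules at M06-2X/6-311+G(d,p)//B3LYP-D3(BJ)/def2-SVP in the gas phase. The fourth entry is a 6.5 kcal/mol barrier in electronic energy above the separated molecules at PBE0-D3(BJ)/def2-TZVP//B3LYP-D3(BJ)/def2-SVP in the gas phase.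

The reaction energies get their own corner of the board, in the same order of levels. We begin with a -33.7 kcal/mol reaction energy in electronic energy between the separate, relaxed molecules of the two sides at B3LYP-D3(BJ)/def2-SVP in the gas phase. Beside it stands a -26.5 kcal/mol reaction energy in electronic energy between the separate, relaxed molecules of the two sides at B3LYP/def2-SVP//B3LYP-D3(BJ)/def2-SVP in the gas phase. The third level yields a -36.1 kcal/mol reaction energy in electronic energy between the separate, relaxed molecules of the two sides at M06-2X/6-311+G(d,p)//B3LYP-D3(BJ)/def2-SVP in the gas phase. The fourth comes out as a -34.7 kcal/mol reaction energy in electronic energy between the separate, relaxed molecules of the two sides at PBE0-D3(BJ)/def2-TZVP//B3LYP-D3(BJ)/def2-SVP in the gas phase.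

Now back to the barrier, and to the differences against the level of the geometries, again in that order. Set against B3LYP-D3(BJ)/def2-SVP, B3LYP/def2-SVP//B3LYP-D3(BJ)/def2-SVP raises the barrier, counted from the separated molecules, by 7.3 kcal/mol, both in electronic energy in the gas phase. Set against B3LYP-D3(BJ)/def2-SVP, M06-2X/6-311+G(d,p)//B3LYP-D3(BJ)/def2-SVP raises the barrier, counted from the separated molecules, by 6.4 kcal/mol, both in electronic energy in the gas phase. And for our fourth entry, set against B3LYP-D3(BJ)/def2-SVP, PBE0-D3(BJ)/def2-TZVP//B3LYP-D3(BJ)/def2-SVP raises the barrier, counted from the separated molecules, by 3.0 kcal/mol, both in electronic energy in the gas phase.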